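`CC(=O)[CH:2]=[N+:4]=[N-:5].CC[CH:6]=[C:8](C)C`

We start with the ring in which the bonds change: at the saddle point, the reacting atoms C2, N4, N5, C6 and C8 form a ring of five atoms, in the step `CC(=O)[CH:2]=[N+:4]=[N-:5].CC[CH:6]=[C:8](C)C>>CC[C@H:6]1[N:5]=[N:4][C@@H:2](C(C)=O)[C:8]1(C)C`. As drawn, from left to right, this step is a 1,3-dipolar cycloaddition of a diazo compound to an alkene.

Let us read the structures on the board. C2 carries the carbonyl group and is bonded to N4, and N4 is bonded to the end nitrogen N5. In the alkene, C6 carries the ethyl group and C8 carries two methyl groups. Two bonds form, C2-C8 and N5-C6. C2-N4 drops to a single bond, and C8-C6 drops to a single bond. What we end up with on the right is the five-membered ring `CC[C@H]1N=N[C@@H](C(C)=O)C1(C)C`.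

The saddle point and the minima on both sides are optimised at B3LYP-D3(BJ)/def2-SVP, in gas phase, and every other level we discuss today is a single point on those geometries. The saddle point is s-trans: the carbonyl group on C2 has its oxygen on the side of its bond to C2 away from the double bond C2-N4.

So we have two questions to put to this step. How high does the saddle point stand at each level? And how far apart do the two sides of the step lie at each level?

Energies are given in electronic energy at B3LYP-D3(BJ)/def2-SVP in the gas phase and a barrier is counted from the separated molecules, unless something else is named. Our reference for this saddle point is a barrier of 17.1 kcal/mol in electronic energy above the separated molecules at B3LYP-D3(BJ)/def2-SVP in the gas phase. Our list of single points opens with a barrier of 27.8 kcal/mol in electronic energy above the separated molecules at B3LYP/def2-SVP//B3LYP-D3(BJ)/def2-SVP in the gas phase. The next entry assigns the same structure a barrier of 20.0 kcal/mol in electronic energy above the separated molecules at M06-2X/6-311+G(d,p)//B3LYP-D3(BJ)/def2-SVP in the gas phase. The last entry assigns it a barrier of 21.6 kcal/mol in electronic energy above the separated molecules at ωB97M-V/def2-TZVP//B3LYP-D3(BJ)/def2-SVP in the gas phase.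

Now we turn to the reaction energies, with the ring product on one side and the two starting molecules on the other. We begin this list with a reaction energy that comes to -25.5 kcal/mol in electronic energy between the separate, relaxed molecules of the two sides at B3LYP-D3(BJ)/def2-SVP in the gas phase. Beside it we write a reaction energy that comes to -16.0 kcal/mol in electronic energy between the separate, relaxed molecules of the two sides at B3LYP/def2-SVP//B3LYP-D3(BJ)/def2-SVP in the gas phase. Next comes a reaction energy that comes to -31.9 kcal/mol in electronic energy between the separate, relaxed molecules of the two sides at M06-2X/6-311+G(d,p)//B3LYP-D3(BJ)/def2-SVP in the gas phase. The list closes with a reaction energy that comes to -32.4 kcal/mol in electronic energy between the separate, relaxed molecules of the two sides at ωB97M-V/def2-TZVP//B3LYP-D3(BJ)/def2-SVP in the gas phase.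

How large is each shift against the level of the geometry? We take the levels in the same order, and the dispersion term comes up at the start of it. At B3LYP-D3(BJ)/def2-SVP, in electronic energy, the D3(BJ) dispersion term lowers the barrier, counted from the separated molecules, by 10.7 kcal/mol. We move on to the next name on the board. In electronic energy in the gas phase, the change from B3LYP-D3(BJ)/def2-SVP to M06-2X/6-311+G(d,p)//B3LYP-D3(BJ)/def2-SVP raises the barrier, counted from the separated molecules, by 2.9 kcal/mol. One name remains. In electronic energy in the gas phase, the change from B3LYP-D3(BJ)/def2-SVP to ωB97M-V/def2-TZVP//B3LYP-D3(BJ)/def2-SVP raises the barrier, counted from the separated molecules, by 4.5 kcal/mol.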